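The bonds to be made and broken in `[H]/[N:1]=[N:7]\[CH:4](C)[NH2:8]>>C[C-:4]=[N+:7]=[NH:1].[NH3:8]` are these: N8-H4 forms, while C4-H4 and C4-N8 break. Read from the drawn reactant, C4 carries a methyl group, H4, the amino group of N8 and N7, and N7 is doubly bound to N1, which bears a hydrogen. In the drawn products the methyl group stays on C4, H4 has joined N8 to give ammonia, and the remaining fragment has a formal negative charge on C4 and a formal positive charge on N7. C4-N7 rises to a double bond. At the saddle point, three of the five named atoms form a ring, and a bond that changes lies outside it.

That saddle point and the minima on both sides were optimised at B3LYP-D3(BJ)/def2-SVP in gas phase; every other level here is a single point on those geometries. A barrier for this step is a barrier at a named level. Two questions are open. How far does the barrier differ when the energy of the same saddle point is taken at another level? And how high does it stand at each of them? Throughout, energies are given in electronic energy at B3LYP-D3(BJ)/def2-SVP in the gas phase, unless something else is named, and a barrier is counted from the minimum at the reactant end of the path.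

Where the basis set stays that of the optimisation, set against B3LYP-D3(BJ)/def2-SVP, B3LYP/def2-SVP//B3LYP-D3(BJ)/def2-SVP moves the barrier, counted from the minimum at the reactant end of the path, by 0.2 kcal/mol, which counts as about the same, both in electronic energy in the gas phase. Two levels with another basis set remain. Taking the first of these, set against B3LYP-D3(BJ)/def2-SVP, M06-2X/def2-TZVP//B3LYP-D3(BJ)/def2-SVP raises the barrier, counted from the minimum at the reactant end of the path, by 9.9 kcal/mol, both in electronic energy in the gas phase. For the second, set against B3LYP-D3(BJ)/def2-SVP, ωB97M-V/def2-TZVP//B3LYP-D3(BJ)/def2-SVP raises the barrier, counted from the minimum at the reactant end of the path, by 9.3 kcal/mol, both in electronic energy in the gas phase.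

With the three shifts in place, the barriers themselves come next, in the same order of levels. With the saddle point and the minima on both sides kept as optimised at B3LYP-D3(BJ)/def2-SVP, the barrier in electronic energy above the minimum at the reactant end of the path in the gas phase comes to 71.6 kcal/mol at B3LYP-D3(BJ)/def2-SVP, 71.4 kcal/mol at B3LYP/def2-SVP, 81.4 kcal/mol at M06-2X/def2-TZVP and 80.8 kcal/mol at ωB97M-V/def2-TZVP.

The reaction energy of the step is open as well: how far apart do the minima at the two ends of the path lie at each level? The calculation gives a 26.8 kcal/mol reaction energy in electronic energy between the minima at the two ends of the path at B3LYP-D3(BJ)/def2-SVP in the gas phase. Beside that stands a 24.2 kcal/mol reaction energy in electronic energy between the minima at the two ends of the path at B3LYP/def2-SVP//B3LYP-D3(BJ)/def2-SVP in the gas phase. The next value is a 31.2 kcal/mol reaction energy in electronic energy between the minima at the two ends of the path at M06-2X/def2-TZVP//B3LYP-D3(BJ)/def2-SVP in the gas phase. The last is a 33.8 kcal/mol reaction energy in electronic energy between the minima at the two ends of the path at ωB97M-V/def2-TZVP//B3LYP-D3(BJ)/def2-SVP in the gas phase.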